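`O=c1o[cH:4][cH:3][cH:7][cH:9]1.C[C:1](c1ccc(F)cc1)=[CH2:6]>>C[C@@:1]1(c2ccc(F)cc2)[C@H:4]2OC(=O)[C@H:9]([CH:7]=[CH:3]2)[CH2:6]1`

`O=c1o[cH:4][cH:3][cH:7][cH:9]1.CN(C)C(=O)[C:1](C)=[CH2:6]>>CN(C)C(=O)[C@:1]1(C)[C@H:4]2OC(=O)[C@H:9]([CH:7]=[CH:3]2)[CH2:6]1`

As drawn, from left to right, either reaction is a Diels-Alder reaction of a 2-pyrone with an alkene.

The one change between the two structures is the group on C1 of the alkene: the 4-fluorophenyl member carries a 4-fluorophenyl group there, and the dimethylcarbamoyl member carries a dimethylcarbamoyl group. The 4-fluorophenyl group is a benzene ring bound to C1 through one ring carbon, with fluorine para to that carbon. The dimethylcarbamoyl group is bound to C1 through its carbonyl carbon, which also bears a nitrogen with two methyl groups. The rest of the drawing is common to both members. C1 also bears a methyl group, and C6 is the methylene end of the alkene. The pyrone is a six-membered ring of five carbons and one oxygen, with a carbonyl group on a carbon next to the ring oxygen. Its atoms C4, C3, C7 and C9 run in that order from the ring oxygen round to the carbonyl carbon. Two bonds form, C9-C6 and C4-C1, and no bond breaks. C6-C1, C3-C4 and C9-C7 each drop to a single bond, and C7-C3 rises to a double bond. The varied group sits directly on C1, a reacting atom that gains the new bond C4-C1. Each product is a bridged bicyclic ester. Its bridgeheads C4 and C9 are linked through C3 and C7, through the ester oxygen and carbonyl carbon, and through C1 and C6.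

The numbers compared are electronic energies in the gas phase; for either member a barrier is the height above the separated molecules; both levels are asked on one set of geometries, optimised at B3LYP-D3(BJ)/def2-SVP; a gap is called only where it is larger than 1.0 kcal/mol.

For the 4-fluorophenyl member the barrier at B3LYP-D3(BJ)/def2-SVP is 16.4 kcal/mol, for the dimethylcarbamoyl member it is 17.3 kcal/mol: 0.9 kcal/mol apart, and so too close to call.

At B3LYP-D3(BJ)/def2-TZVP the calculation gives 20.9 kcal/mol for the 4-fluorophenyl member and 22.1 kcal/mol for the dimethylcarbamoyl member; between the two lies a gap of 1.2 kcal/mol, the 4-fluorophenyl member being the lower.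

The 4-fluorophenyl member's barrier moves by +4.5 kcal/mol from B3LYP-D3(BJ)/def2-SVP to B3LYP-D3(BJ)/def2-TZVP, the dimethylcarbamoyl member's by +4.8 kcal/mol; the dimethylcarbamoyl member's barrier less the 4-fluorophenyl member's makes a gap of +0.9 kcal/mol before the change and of +1.2 kcal/mol after, a move of 0.3 kcal/mol.

Over 178 counted pairs, made of 125 reactions of this class, barriers move by 4.0 kcal/mol in the median, gaps by 0.4 kcal/mol, each taken without its sign; in eight of ten pairs the gap moves by 0.9 kcal/mol at most; among the 128 pairs with a called gap at B3LYP-D3(BJ)/def2-SVP the order is the same at B3LYP-D3(BJ)/def2-TZVP for 116, the other way round for 1 and too close to call for 11; this pair is among those counted.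

For a further pair of this class, take the gap at B3LYP-D3(BJ)/def2-SVP as the estimate of the gap at B3LYP-D3(BJ)/def2-TZVP, usually to within 0.9 kcal/mol; a barrier by itself moves by 4.0 kcal/mol in the median, at least twice as far as a gap (0.4 kcal/mol); what is counted is how the change of level carries through a pair, not the error of either level.

Here the gap moves by 0.3 kcal/mol and so lies within the 0.9 kcal/mol that eight of ten keep; too close to call at B3LYP-D3(BJ)/def2-SVP, the pair's order is called at B3LYP-D3(BJ)/def2-TZVP: the 4-fluorophenyl member has the lower barrier.

How often such an estimate holds was counted on some computed cases of the class; for further cases it may hold less often.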